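Looking at `C1CC1[N+:9](=[CH2:6])[O-:8].CN(C)[CH:1]=[CH2:7]>>CN(C)[C@@H:1]1[CH2:6][N:9](C2CC2)[O:8][CH2:7]1`, the forecaster thought that the bare carbon C6 should be the most open and electrophilic end of the dipole.

As drawn, from left to right, this step is a 1,3-dipolar cycloaddition of a nitrone to an alkene. Partner A is `[CH2:6]=[N+:9]([O-:8])C1CC1`, which bears C6, O8 and N9, and partner B is `[CH2:7]=[CH:1]N(C)C`, which bears C1 and C7. The drawing shows C6-C1 and O8-C7 as the two bonds that form, and the product `CN(C)[C@H:1]1[CH2:7][O:8][N:9](C2CC2)[CH2:6]1` is a ring of five atoms: C1, C6, N9, O8 and C7. The dimethylamino group stays on C1 and the cyclopropyl group stays on N9.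

The forecaster judged partner B to be strongly electron rich, with C7 as its nucleophilic end. It reasoned that C1 would be the carbon best able to carry positive charge. The forecaster concluded that pairing C7 with O8 would be a mismatch, since O8 was thought to be the less electrophilic end. The forecaster expected O8-C7 to be the shorter forming bond at the transition state, since the charge passing from partner B should run through that contact. C6-C1 should stay the longer one. Overall, the transition state should sit roughly midway between reactants and product. The forecaster reasoned that the electron-rich partner B and the open C6 should keep the barrier down, and that the mismatch should push it up somewhat.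

Now to the calculation. The path has a single stage. Start at the far end of that path, with the new ring in hand. The finished ring carries C6-C1 measuring 1.54 Å at the product end of the path and O8-C7 measuring 1.44 Å.

Next comes the structure at the top of the path. The calculation then has C6-C1 measuring 2.07 Å at the transition state. The forecast of 2.35 Å for C6-C1 came out 0.28 Å too long. For the other new bond, the optimised structure shows O8-C7 measuring 2.09 Å. The forecast of 2.05 Å for O8-C7 came out 0.04 Å too short, which counts as a hit.

Lengths are one measure, and bond orders are another. The bond orders are of Wiberg's kind, in the IAO basis, at B3LYP-D3(BJ)/def2-SVP. The new bonds reach a C6-C1 bond order of 0.46 at the transition state and an O8-C7 bond order of 0.39. Three bonds inside the partners come in at a C6-N9 bond order of 1.30, a C1-C7 bond order of 1.43 and an N9-O8 bond order of 1.21. C6-C1 has covered 47% of the way to its product bond order, and O8-C7 has covered 41% of the way to its product bond order. On average the two forming bonds stand at 44% of their change in bond order. The blind forecast that the transition state would be central holds: this is a central transition state.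

Now for what the climb costs. Unless something else is named, an energy here is a free energy (harmonic, 1 atm) at ωB97M-V/def2-TZVP on geometries from B3LYP-D3(BJ)/def2-SVP in the gas phase and a barrier is counted from the complex of the two partners. On bending the two molecules into shape, the electronic distortion energy of partner B at B3LYP-D3(BJ)/def2-SVP in the gas phase, 15.8 kcal/mol, is smaller than that of partner A, 17.6 kcal/mol. Set against that is an electronic interaction energy of -15.9 kcal/mol between the two distorted partners at the transition state at B3LYP-D3(BJ)/def2-SVP in the gas phase.

The frontier orbitals come next. Partner A offers the HOMO of partner A at -6.1 eV at B3LYP-D3(BJ)/def2-SVP and the LUMO of partner A at -0.7 eV at B3LYP-D3(BJ)/def2-SVP. Partner B offers the HOMO of partner B at -5.3 eV at B3LYP-D3(BJ)/def2-SVP and the LUMO of partner B at 1.1 eV at B3LYP-D3(BJ)/def2-SVP. The gap from the HOMO of partner A to the LUMO of partner B at B3LYP-D3(BJ)/def2-SVP, 7.2 eV, is larger than the gap from the HOMO of partner B to the LUMO of partner A at B3LYP-D3(BJ)/def2-SVP, 4.5 eV.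

Over the whole step, closing the ring brings a -9.4 kcal/mol reaction energy at ωB97M-V/def2-TZVP//B3LYP-D3(BJ)/def2-SVP in the gas phase, in free energy (harmonic, 1 atm), between the minima at the two ends of the path.

That leaves the height of the climb. Level after level on the same structures (the saddle point and the minima on both sides, from B3LYP-D3(BJ)/def2-SVP), the barrier in free energy (harmonic, 1 atm) above the complex of the two partners in the gas phase reads 28.8 kcal/mol at B3LYP-D3(BJ)/def2-SVP, 32.4 kcal/mol at M06-2X/def2-TZVP, 31.8 kcal/mol at ωB97X-D/6-311+G(d,p), 33.1 kcal/mol at ωB97X-D/def2-TZVP and 31.5 kcal/mol at ωB97M-V/def2-TZVP. The blind forecast of 20.0 kcal/mol for the barrier in free energy (harmonic, 1 atm) above the complex of the two partners at ωB97M-V/def2-TZVP//B3LYP-D3(BJ)/def2-SVP in the gas phase came out 11.5 kcal/mol too low.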